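In the reaction `COC(=O)[C@H]1[C@H](C(F)(F)F)[C@@H:4]2[CH:2]=[N:1][C@@:9]1(C)[N:5]=[N:3]2>>COC(=O)[C@H]1[C@H](C(F)(F)F)[CH:4]=[CH:2][N:1]=[C:9]1C.[N:3]#[N:5]`, the bicyclic reactant has C4 and C9 as its two bridgeheads, and C9 bears a methyl group where C4 bears a hydrogen. Next to C9 stands a ring carbon with a hydrogen and the methyl ester group; next to C4 stands a ring carbon with a hydrogen and the trifluoromethyl group. The step drawn here, read from left to right, is a retro-Diels-Alder loss of dinitrogen from the bicyclic adduct of an azine and an alkene. Three bridges of two atoms each link C4 and C9 in the reactant. One is the azo unit, a double bond between N3 and N5, with N3 attached to C4 and N5 attached to C9. The second is the imine unit, a double bond between C2 and N1, with C2 attached to C4 and N1 attached to C9; C2 bears one hydrogen, and N1 bears no substituent. The third is the saturated pair of ring carbons that carry the ester and trifluoromethyl groups, and these two carbons take part in no bond change. Any two of the bridges close a six-membered ring with C4 and C9. The reactant as drawn has four stereocentres: C4, C9 and the two substituted carbons of the third bridge. Two bonds break, C9-N5 and N3-C4. Both tie the azo unit to a bridgehead, so that bridge departs as a separate molecule, and N5-N3 rises to a triple bond in dinitrogen, `N#N`. In the monocyclic product `COC(=O)[C@@H]1[C:9](C)=[N:1][CH:2]=[CH:4][C@H]1C(F)(F)F`, a six-membered ring with N1 as its one nitrogen, C4-C2 rises to a double bond, C9-N1 rises to a double bond, and C2-N1 drops to a single bond. C4 now bears one hydrogen within the new alkene unit, C9 bears the methyl group within the new imine unit, and of the four stereocentres the two substituted carbons remain. Both barriers count from the reactant at its lowest located minimum, at B3LYP-D3(BJ)/def2-SVP, with geometries and harmonic frequencies of that level, as an ideal gas at 298.15 K and 1 atm; in this class one molecule passes through the saddle point. Added here are the changes in zero-point energy and thermal enthalpy and the entropy term, which is minus the temperature times the change in entropy. The barrier goes from 6.4 kcal/mol in electronic energy to 4.4 kcal/mol in free energy: by -2.0 kcal/mol. The entropy term alone comes to -0.5 kcal/mol: a single molecule keeps its translation and nearly all its rotation on the way to the saddle point. Over 214 counted reactions of the class: a median of -2.2 kcal/mol, -2.4 kcal/mol to -1.9 kcal/mol for four in five; here it lies inside that range. What to try on a further reaction of the class: take off 2.2 kcal/mol, allow a margin of 0.3 kcal/mol; at least four cases in five stayed inside that. What the median correction gives here, 4.2 kcal/mol, misses the computed 4.4 kcal/mol by 0.2 kcal/mol: inside the margin.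

How often such an estimate holds was counted on some computed cases of the class; for further cases it may hold less often.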